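What has to be made and what has to be broken, bond by bond, in `CC(C)/[CH:4]=[S+:1]/[O-:9].CS(=O)(=O)/[CH:5]=[CH:3]/C>>CC(C)[C@@H:4]1[S:1][O:9][C@H:5](S(C)(=O)=O)[C@H:3]1C`, and how far does the barrier of this step move between two kinds of calculation?

As drawn, from left to right, this step is a 1,3-dipolar cycloaddition of a sulfine (a thiocarbonyl oxide) to an alkene.

Two bonds have to be made: C4-C3 forms, and O9-C5 forms. Two further bonds change as drawn: C4-S1 drops to a single bond, and C3-C5 drops to a single bond. No bond breaks outright. S1-O9 is drawn as a single bond on both sides of the arrow.

Now take each molecule in turn. In the sulfine, C4 is the carbon end: it carries one hydrogen and an isopropyl group, and it is double-bonded to S1. S1 carries a formal positive charge and is joined to O9, which carries a formal negative charge. The isopropyl group and O9 are drawn on opposite sides of the C4-S1 double bond.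

The alkene has C5 and C3 as its two carbons. C5 carries one hydrogen and a methylsulfonyl group, and C3 carries one hydrogen and a methyl group. These two groups stand trans across the double bond as drawn. The sulfur of the methylsulfonyl group bears no label, and none of its bonds is among those that change: S1 is the reacting sulfur.

The transition state is endo, and in it the reacting atoms form a ring of five atoms.

The product holds a new ring of five atoms, closed through S1, O9, C5, C3 and C4. S1 has no formal charge and is bonded to C4 and O9, and O9 links S1 to C5. C4 keeps its isopropyl group, C5 its methylsulfonyl group and C3 its methyl group, and each of these three carbons is a stereocentre bearing one hydrogen.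

The geometries come from B3LYP-D3(BJ)/def2-SVP; the barriers, electronic energies in the gas phase, count from the separated molecules. +0.1 kcal/mol: by so much this step's barrier moves from M06-2X/def2-TZVP, 18.8 kcal/mol, to ωB97M-V/def2-TZVP, 18.9 kcal/mol. The class's own record, 423 steps computed alike: a median move of +0.3 kcal/mol, eight of ten from -0.3 kcal/mol to +0.8 kcal/mol: this step lies inside that span. A small median move, +0.3 kcal/mol: on a next step of this class computed alike allow for 0.6 kcal/mol around the barrier at M06-2X/def2-TZVP with the median added: so near the sum came to the barrier at ωB97M-V/def2-TZVP in eight of ten or more of these steps. Tried on this step: 19.1 kcal/mol expected, 18.9 kcal/mol found at ωB97M-V/def2-TZVP: off by 0.2 kcal/mol, inside the allowance.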